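`[C@@H]1(C[C@H](Oc2ccc3c(OC[C@H](C3=O)c3ccc(cc3)O)c2)O[C@@H](C)[C@H]1[OH:8])O.C1CCCN1c1cc[n+:5]([C:2](=O)C(C)C)cc1.[O-:7][C:3](=O)C`

The bonds to be made and broken, O8-C2, H8-O7, C2-N5 and O8-H8, can be read off the drawn reaction `[C@@H]1(C[C@H](Oc2ccc3c(OC[C@H](C3=O)c3ccc(cc3)O)c2)O[C@@H](C)[C@H]1[OH:8])O.C1CCCN1c1cc[n+:5]([C:2](=O)C(C)C)cc1.[O-:7][C:3](=O)C>>[O:8]([C@H]1[C@@H](O)C[C@H](Oc2cc3OC[C@@H](c4ccc(O)cc4)C(=O)c3cc2)O[C@H]1C)[C:2](C(C)C)=O.O=[C:3]([OH:7])C.[n:5]1ccc(cc1)N1CCCC1`. O8-C2 and H8-O7 form; C2-N5 and O8-H8 break. What happens here is an acyl transfer from an acyl pyridinium ion to an alcohol, with a carboxylate taking the proton.

Which groups stand at the reacting atoms? The substrate has a six-membered ring holding one oxygen. O8 is a hydroxyl oxygen on that ring, on a carbon flanked by the ring carbon that bears the methyl group and the ring carbon that bears the other hydroxyl group. C2 is a carbonyl carbon with an isopropyl group. Its remaining neighbour, N5, is the positively charged nitrogen of a pyridinium ring, with a pyrrolidine ring on the carbon opposite N5. O7 is an oxygen of the acetate, which carries the negative charge.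

What does the product side hold? O8 carries the isobutyryl group as an ester, O7 carries the former H8 in acetic acid, and N5 is the neutral nitrogen of a pyridine ring.

What do the breaking bonds measure? The computation finds C2-N5 at 1.48 Å at the start of the path and O8-H8 at 1.00 Å at the path's start. And the forming bonds? The optimised structures have O8-C2 measuring 1.37 Å at the path's end and H8-O7 at 0.98 Å at the product end of the path.

Where does H8 stand between O8 and O7 at the saddle? The computed structure has O8-H8 at 1.26 Å in the transition structure and H8-O7 at 1.16 Å at the saddle. And C2, between O8 and N5? Around it stand O8-C2 at 1.90 Å in the transition state and C2-N5 at 1.55 Å at the transition state.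

The Wiberg bond orders come from GFN2-xTB. What do they say around H8? The computation gives a bond order of 0.33 for O8-H8 in the transition structure and a bond order of 0.49 for H8-O7. Around C2 the computed values are a bond order of 0.36 for O8-C2 and a bond order of 0.80 for C2-N5. What of the acetate, whose oxygen O7 takes H8? Its carbon-oxygen bond has a bond order of 1.27 for C3-O7.

How high is the climb? The scale is gas-phase electronic energy, from the minimum at the start of the path; at the reactant end the molecules form one complex. Both energies and geometries stem from the neural network potential OrbMol v2. The potential approximates ωB97M-V/def2-TZVPD. Electronic energies were corrected by a small network taught on related steps at the potential's target DFT level. The calculation yields an 8.5 kcal/mol barrier. And where does the step finish? It comes out with a -9.6 kcal/mol reaction energy from start to end of the path, with the products still together as one complex. The start is one located arrangement of the partners, in one conformer, which need not be the lowest. Electronic energies hold no zero-point energy, while a hydrogen moves in this step. A hydrogen bond that is not drawn joins a hydroxyl hydrogen that stays on its atom to O7 at all three points. At the end of this path the pyridine has left the carbon; a shallow tetrahedral adduct on the way is not ruled out at the reference level.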